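`CC(=O)[C:6]#[N+:5][O-:1].CS(=O)(=O)[C:7]#[N:9]`

Two bonds have to form, C6-N9 and O1-C7, and the reaction as drawn is `CC(=O)[C:6]#[N+:5][O-:1].CS(=O)(=O)[C:7]#[N:9]>>CC(=O)[c:6]1[n:5][o:1][c:7](S(C)(=O)=O)[n:9]1`. The drawing shows no bond that breaks outright. C6-N5 and N9-C7 stand as triple bonds on the left, and both sit inside a ring on the right. O1 is bonded to N5 in one partner. C6 carries the acetyl group. C7 carries the methylsulfonyl group. I walk round the product: O1 to C7, C7 to N9, N9 to C6, C6 to N5, N5 back to O1. That ring holds five atoms. The step drawn here, read from left to right, is a 1,3-dipolar cycloaddition of a nitrile oxide to a cyano group.

The connectivity is settled, and now I turn to the energy. How high is the climb to the saddle point? From where do I count it? What happens to the number when I change the method on the same structures? What happens when a continuum surrounds the molecules? I take these one at a time.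

I fix my convention now: here the level is ωB97M-V/def2-TZVP//B3LYP-D3(BJ)/def2-SVP in the gas phase, energies are told in electronic energy and a barrier is measured from the separated molecules, save where something else is named. With that in place, I write down a 9.2 kcal/mol barrier at ωB97M-V/def2-TZVP//B3LYP-D3(BJ)/def2-SVP in the gas phase, in electronic energy, above the separated molecules.

The two partners can also sit together as a complex. That is a second starting point, and I count again from there. The same saddle point now carries a 16.6 kcal/mol barrier at ωB97M-V/def2-TZVP//B3LYP-D3(BJ)/def2-SVP in the gas phase, in electronic energy, above the complex of the two partners.

Next I look at the distance between the two zeros on the level that produced the geometries. Counted from the complex of the two partners the barrier in electronic energy at B3LYP-D3(BJ)/def2-SVP in the gas phase is 8.9 kcal/mol higher than counted from the separated molecules. The depth of the complex is no sharp number here: in a double-zeta basis close partners borrow each other's basis functions, and that lowers both the complex and the transition state by a few kcal/mol against the separated molecules.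

Now I keep the structures and change the method. Level after level on the same structures (the saddle point and the minima on both sides, from B3LYP-D3(BJ)/def2-SVP), the barrier in electronic energy above the separated molecules in the gas phase reads 4.7 kcal/mol at B3LYP-D3(BJ)/def2-SVP, 12.0 kcal/mol at M06-2X/def2-TZVP, 5.0 kcal/mol at PBE0-D3(BJ)/def2-SVP and 9.2 kcal/mol at ωB97M-V/def2-TZVP. I take the shifts one by one. With B3LYP-D3(BJ)/def2-SVP as the reference, M06-2X/def2-TZVP//B3LYP-D3(BJ)/def2-SVP gives a barrier, counted from the separated molecules, that is 7.3 kcal/mol higher, in electronic energy in the gas phase. I note that one and go on to the other. With B3LYP-D3(BJ)/def2-SVP as the reference, PBE0-D3(BJ)/def2-SVP//B3LYP-D3(BJ)/def2-SVP moves the barrier, counted from the separated molecules, by no more than 0.3 kcal/mol, in electronic energy in the gas phase: the two values count as about the same.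

One question on the barrier is left. There are two media and two models for each, which makes four entries. For the first medium, at B3LYP-D3(BJ)/def2-SVP, in electronic energy, a conductor-like polarizable continuum model of acetonitrile in place of the gas phase raises the barrier, counted from the separated molecules, by 4.4 kcal/mol, and at B3LYP-D3(BJ)/def2-SVP, in electronic energy, the SMD (solvation model based on density) continuum model of acetonitrile in place of the gas phase raises the barrier, counted from the separated molecules, by 3.4 kcal/mol. For the second medium, at B3LYP-D3(BJ)/def2-SVP, in electronic energy, a conductor-like polarizable continuum model of toluene in place of the gas phase raises the barrier, counted from the separated molecules, by 2.4 kcal/mol, and at B3LYP-D3(BJ)/def2-SVP, in electronic energy, the SMD (solvation model based on density) continuum model of toluene in place of the gas phase raises the barrier, counted from the separated molecules, by 1.7 kcal/mol.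

Where does the step lead? The path ends with a reaction energy of -52.0 kcal/mol at ωB97M-V/def2-TZVP//B3LYP-D3(BJ)/def2-SVP in the gas phase, in electronic energy, between the minima at the two ends of the path. It also shows a reaction energy of -46.0 kcal/mol at B3LYP-D3(BJ)/def2-SVP in the gas phase, in electronic energy, between the minima at the two ends of the path.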